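One molecule has a ring oxygen and a ring carbonyl carbon beside its reacting carbons, and the other has an amide nitrogen on one of its reacting carbons: `O=c1o[cH:8][cH:7][cH:1][cH:9]1.CC(=O)N(C)[C:4](C)=[CH2:3]>>CC(=O)N(C)[C@:4]1(C)[C@@H:9]2C(=O)O[C@@H:8]([CH:7]=[CH:1]2)[CH2:3]1`. As drawn, from left to right, this step is a Diels-Alder reaction of a 2-pyrone with an alkene. The ring of the pyrone holds five carbons and one oxygen. The ring oxygen is bonded to C8, and the carbonyl carbon is bonded to C9. Between these two atoms lie the four carbons C8, C7, C1 and C9, each bearing one hydrogen. As drawn with localised bonds, C7-C8 and C9-C1 are the double bonds of this ring, and C1-C7 is the single bond between them. The second molecule is an alkene. Its terminal carbon, C3, bears two hydrogens. Its other alkene carbon, C4, bears no hydrogen: it carries a methyl group and the nitrogen of a tertiary amide, and that nitrogen also bears a methyl group and an acetyl group.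

Two bonds form and none breaks. C9, the ring carbon beside the carbonyl carbon, bonds to C4, the carbon bearing the nitrogen, and the new bond is C9-C4. C8, the ring carbon beside the ring oxygen, bonds to the methylene end C3, and the new bond is C8-C3. C9-C1 drops to a single bond, and C7-C8 drops to a single bond. C1-C7 rises to a double bond. In the alkene, C4-C3 drops to a single bond. The product holds a new six-membered carbocycle of C9, C1, C7, C8, C3 and C4, and the ester group remains as a bridge linking C9 and C8. C4 now bears the methyl group, the amide nitrogen, C3 and C9.

Both barriers count from the separated molecules, at B3LYP-D3(BJ)/def2-SVP, with geometries and harmonic frequencies of that level, as ideal gases at 298.15 K and 1 atm each; in this class two molecules meet at the saddle point. The Gibbs free energy of activation is the electronic barrier plus the changes in zero-point energy and thermal enthalpy, plus the entropy term, which is minus the temperature times the change in entropy. This reaction's barrier: 11.3 kcal/mol in electronic energy, 28.4 kcal/mol in free energy; the correction is +17.1 kcal/mol. The entropy term alone comes to +16.1 kcal/mol: at the saddle point two molecules move as one unit, and free motion has turned into vibration. In the 34 reactions counted for this class the median correction is +15.5 kcal/mol, four in five from +14.8 kcal/mol to +16.1 kcal/mol; here it lies over that range. Adding 15.5 kcal/mol to the electronic barrier of each of these reactions gave the one in free energy to within 0.7 kcal/mol in at least four cases in five: the margin to keep. 11.3 kcal/mol plus 15.5 kcal/mol makes 26.8 kcal/mol; computed: 28.4 kcal/mol; the gap, 1.6 kcal/mol, lies outside the margin. On the same geometries the more reliable ωB97M-V/def2-TZVP gives this step an electronic barrier of 18.8 kcal/mol.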